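Begin at the reactant end of the path, where every bond is as drawn in the open chain `C=C/C=C/CCCC(=C)F`. Take nothing on trust, the drawing included: the whole step reads `F[C:2](CCC/[CH:3]=[CH:4]/[CH:5]=[CH2:7])=[CH2:1]>>F[C@@:2]12CCC[C@H:3]1[CH:4]=[CH:5][CH2:7][CH2:1]2`. As drawn, from left to right, this step is an intramolecular Diels-Alder reaction.

Now check it atom by atom. C7 is a methylene end, joined by a double bond to C5. C5 is joined by a single bond to C4, and C4 by a double bond to C3. C3 carries a chain of three methylene groups that leads to C2. C2 bears the fluorine and is joined by a double bond to C1, the other methylene end. On the right-hand side C2 still bears the fluorine, and two bonds form: C7-C1 and C3-C2. C7-C5, C4-C3 and C1-C2 each drop to a single bond, and C5-C4 rises to a double bond. Count the rings on that side: C1, C2, C3, C4, C5 and C7 make a six-membered ring, while C2, C3 and the three methylene groups make a five-membered ring. The two rings share C2 and C3.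

Heights and distances belong to the calculation, and its terms come next. The setting, unless another is named: electronic energy, B3LYP-D3(BJ)/def2-SVP, the gas phase, with a barrier measured from the minimum at the reactant end of the path. The bond orders are of Wiberg's kind, in the IAO basis and the charges are IAO charges.

The pairs to watch are C7 with C1 and C3 with C2. How far apart do they stand at a point on the climb? At 23% of the stretch of the path in which the bonds change, the electronic energy at B3LYP-D3(BJ)/def2-SVP in the gas phase is 15.2 kcal/mol above the minimum at the reactant end of the path, with C7-C1 at 2.46 Å (bond order 0.14), C3-C2 at 2.47 Å (0.11).

Where, then, does the saddle point lie? The transition state lies at 45% of the stretch of the path in which the bonds change. How high does it stand? The calculation finds a barrier of 20.5 kcal/mol above the minimum at the reactant end of the path, in electronic energy at B3LYP-D3(BJ)/def2-SVP in the gas phase. Checked at a second level, the same step shows a barrier of 24.9 kcal/mol above the minimum at the reactant end of the path, in electronic energy at ωB97M-V/def2-TZVP//B3LYP-D3(BJ)/def2-SVP in the gas phase. The ring fusion at this saddle point is trans.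

Is this transition state early or late? Early or late is judged here by the bond orders: on average the two forming bonds have come 36% of their way at the transition state (early under 40%, late over 60%), which makes it early; the place on the way, in per cent of the stretch, is a second measure. The path runs in one stage.

Do C7-C1 and C3-C2 deserve the name of bonds further along? At 97% of the stretch of the path in which the bonds change, the electronic energy at B3LYP-D3(BJ)/def2-SVP in the gas phase is 20.1 kcal/mol below the minimum at the reactant end of the path, with C7-C1 at 1.64 Å (bond order 0.96), C3-C2 at 1.71 Å (0.88). Even so, at 97% of that stretch the path is not yet at its end: the energy there lies 16.2 kcal/mol above the minimum at the product end of the path. The step has a reaction energy that comes to -36.3 kcal/mol between the minima at the two ends of the path, in electronic energy at B3LYP-D3(BJ)/def2-SVP in the gas phase.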